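`C[c:5]1c(=O)o[cH:7][cH:6][cH:1]1.FC(F)(F)[C:8]#[CH:4]>>C[C@@:5]12C(=O)O[C@@H:7]([CH:6]=[CH:1]1)[CH:4]=[C:8]2C(F)(F)F`

`C[c:5]1c(=O)o[cH:7][cH:6][cH:1]1.CO[C:8]#[CH:4]>>CO[C:8]1=[CH:4][C@H:7]2OC(=O)[C@:5]1(C)[CH:1]=[CH:6]2`

The two reactions shown share their class: either one, taken from left to right as drawn, is a Diels-Alder reaction of a 2-pyrone with an alkyne.

Both members share the pyrone `C[c:5]1[cH:1][cH:6][cH:7]oc1=O`, a six-membered ring with a methyl group on C5, and in both the second molecule on the left-hand side is a terminal alkyne with hydrogen on C4. The left-hand side of the trifluoromethyl member holds the pyrone and `[CH:4]#[C:8]C(F)(F)F`; that of the methoxy member holds the pyrone and `[CH:4]#[C:8]OC`. Each right-hand side is a single bicyclic molecule: `C[C@@:5]12[CH:1]=[CH:6][C@@H:7]([CH:4]=[C:8]1C(F)(F)F)OC2=O` for the trifluoromethyl member and `CO[C:8]1=[CH:4][C@@H:7]2[CH:6]=[CH:1][C@@:5]1(C)C(=O)O2` for the methoxy member. C5 and C7 are its bridgeheads, linked by three bridges of two atoms each: C1-C6, C8-C4 and the ester group of the former pyrone. The right-hand side has two new single bonds, C5-C8 and C7-C4. C5-C1 and C6-C7 each drop to a single bond, C1-C6 rises to a double bond, and the triple bond C8-C4 becomes a double bond. The one change between the members is the group on C8, trifluoromethyl in one and methoxy in the other. On the left-hand side it stands on an alkyne carbon. On the right-hand side it stands on the same atom C8, now an alkene carbon bonded to C5 and C4, directly on an atom whose bonds change.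

For both members the reaction energy is taken between the separate, relaxed molecules of the two sides, right-hand side less left-hand side; two reaction energies within 1.0 kcal/mol of each other are too close to call; otherwise the more negative one is named as the lower; the level B3LYP-D3(BJ)/def2-SVP and the gas phase are common to the four reaction energies; reactants and products keep the structures optimised at B3LYP-D3(BJ)/def2-SVP, where their harmonic frequencies are computed as well; each free energy is that of ideal gases at 1 atm and 298.15 K; two molecules end as one in both reactions: translation and rotation are given up for vibration, a loss of entropy that the free energy counts and the electronic energy does not.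

The trifluoromethyl member has a reaction energy of -42.2 kcal/mol in electronic energy, the methoxy member one of -46.0 kcal/mol, so that the methoxy member lies 3.8 kcal/mol lower.

The reaction energies in free energy are -24.2 kcal/mol (the trifluoromethyl member) and -27.3 kcal/mol (the methoxy member); the methoxy member's reaction energy is the lower of the two, by 3.1 kcal/mol.

Run the methoxy member's reaction forwards and the trifluoromethyl member's backwards, on paper: the energy of that exchange is the methoxy member's reaction energy less the trifluoromethyl member's.

On going from electronic energy to free energy the reaction energy of the trifluoromethyl member shifts by +18.0 kcal/mol, the one of the methoxy member by +18.7 kcal/mol; the difference reads -3.8 kcal/mol in electronic energy and -3.1 kcal/mol in free energy and so changes by 0.7 kcal/mol.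

For 533 pairs from 315 reactions of the class, one reaction energy shifts by 17.9 kcal/mol and a pair's difference by 0.6 kcal/mol (median sizes); in eight pairs out of ten the difference changes by 1.9 kcal/mol at most; a lower member can be named in electronic energy in 414 pairs: in free energy the same member is lower in 359, the other in 2, and the call is too close in 53; that count includes this pair.

If a further pair from the class is to be judged, carry the difference in electronic energy over unchanged; eight times out of ten the difference in free energy lies within 1.9 kcal/mol of that; in 359 of the 414 ranked pairs the lower member stays the same; for a single reaction energy the median shift is 17.9 kcal/mol, two times the difference's 0.6 kcal/mol or more; the accuracy of the harmonic treatment is not what these counts test.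

For this pair the rule is off by 0.7 kcal/mol, a miss within the 1.9 kcal/mol that covers eight pairs in ten; the methoxy member stays the lower member, in electronic energy and in free energy.

How often such an estimate holds was counted on some computed cases of the class; for further cases it may hold less often.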